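Let us put the two molecules on the board and read what sits where. In `C/[CH:1]=[CH:5]\C1CCCC1` the double bond joins C1 and C5. C1 carries a methyl group and one hydrogen, and C5 carries a cyclopentyl ring and one hydrogen, so each of the two alkene carbons bears one substituent, and the two substituents differ. In `[CH2:8]=[N+:6]=[N-:3]` we have three atoms in a row: C8, a methylene end with two hydrogens on it; N6 in the middle, with the formal positive charge; and N3 at the other end, with the formal negative charge. The whole step, as drawn, goes `[CH2:8]=[N+:6]=[N-:3].C/[CH:1]=[CH:5]\C1CCCC1>>C[C@H:1]1[N:3]=[N:6][CH2:8][C@H:5]1C1CCCC1`.

As drawn, from left to right, this step is a 1,3-dipolar cycloaddition of a diazo compound to an alkene.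

Now we trace the atoms across the arrow. C8-C5 is a new bond, and N3-C1 is a new bond. C5-C1 drops to a single bond, and C8-N6 drops to a single bond. On the right of the arrow we have a five-membered ring with two nitrogens side by side in it, and the formal charges are gone. That leaves us with the path itself, and we walk it from the reactant end.

First we fix our terms on the corner of the board. The setting, unless another is named: electronic energy, B3LYP-D3(BJ)/def2-SVP, the gas phase, with a barrier measured from the complex of the two partners. Bond orders are Wiberg bond orders in the IAO basis.

We keep our pens on four atoms, C8 and C5 on one side, N3 and C1 on the other. Where does the transition state lie? 38% of the stretch of the path in which the bonds change lies before the transition state. The two contacts to read there are C8-C5 and N3-C1: once 38% of the stretch of the path in which the bonds change lies behind, the electronic energy at B3LYP-D3(BJ)/def2-SVP in the gas phase has come to 18.9 kcal/mol above the complex of the two partners; C8-C5 measures 2.25 Å (bond order 0.35), N3-C1 measures 2.30 Å (0.29). How far have the forming bonds come at that saddle point? Early or late is judged here by the bond orders: on average the two forming bonds have come 33% of their way at the transition state (early under 40%, late over 60%), which makes it early; the place on the way, in per cent of the stretch, is a second measure. How high is the barrier? The climb comes out as an 18.9 kcal/mol barrier at B3LYP-D3(BJ)/def2-SVP in the gas phase, in electronic energy, above the complex of the two partners, beside a 21.3 kcal/mol barrier at ωB97M-V/def2-TZVP//B3LYP-D3(BJ)/def2-SVP in the gas phase, in electronic energy, above the complex of the two partners. The path has a single stage.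

Then we return to C8-C5 and N3-C1: once 98% of the stretch of the path in which the bonds change lies behind, the electronic energy at B3LYP-D3(BJ)/def2-SVP in the gas phase has come to 20.8 kcal/mol below the complex of the two partners; C8-C5 measures 1.59 Å (bond order 0.96), N3-C1 measures 1.66 Å (0.88). From the point at 98% of that stretch the energy has 8.1 kcal/mol yet to fall to the minimum at the product end of the path. The calculation gives a -28.9 kcal/mol reaction energy at B3LYP-D3(BJ)/def2-SVP in the gas phase, in electronic energy, between the minima at the two ends of the path. B3LYP-D3(BJ)/def2-SVP puts this step's reaction energy too high: on the same geometries ωB97M-V/def2-TZVP gives -36.1 kcal/mol.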